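The bond that has to break in `CC(=O)[N:3]1[CH2:6][CH:4]=[C:5]1c1c(F)c(F)c(F)c(F)c1F>>CC(=O)/[N:3]=[C:5](\c1c(F)c(F)c(F)c(F)c1F)[CH:4]=[CH2:6]` is N3-C6. N3-C5 rises to a double bond, C4-C6 rises to a double bond, and C5-C4 drops to a single bond. The step drawn here, read from left to right, is a ring opening of N-acyl-2-azetines to N-acyl-1-azadienes.

The reactant `CC(=O)[N:3]1[CH2:6][CH:4]=[C:5]1c1c(F)c(F)c(F)c(F)c1F` holds a four-membered ring. In that ring N3 carries the acetyl group, C5 carries the pentafluorophenyl ring, and C4 and C5 share the double bond. C6 is joined to N3 and C4 in the reactant and to C4 alone in the product `[CH2:6]=[CH:4]/[C:5](=[N:3]/C(C)=O)c1c(F)c(F)c(F)c(F)c1F`, so C6 is the carbon that leaves the nitrogen. C5 is joined to N3, C4 and the aryl ring on both sides of the arrow. What differs as drawn is the neighbour with which C5 shares its double bond: C4 in the reactant, N3 in the product. C4 carries one hydrogen on both sides, and C6 carries two. The five fluorine atoms and the acetyl group appear on both sides of the arrow, and none of their atoms bears a label.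

Now the path, from the reactant end onward. Here the level is B3LYP-D3(BJ)/def2-SVP in the gas phase, energies are told in electronic energy and a barrier is measured from the minimum at the reactant end of the path, save where something else is named. Also, by bond order is meant the Wiberg bond order in the IAO basis. How long is N3-C6 at the near end of the stretch in which the bonds change, and what energy does the calculation find there? 5% into the stretch of the path in which the bonds change, the electronic energy at B3LYP-D3(BJ)/def2-SVP in the gas phase stands at 11.9 kcal/mol above the minimum at the reactant end of the path; N3-C6 is 1.65 Å long (bond order 0.90).

Where does the transition state lie? 58% of the stretch of the path in which the bonds change lies before the transition state. Judged by how far the bond change has come at the transition state, 48% (under 40% early, over 60% late), the transition state is central; the per cent of the stretch says where it lies on the way, which is another measure.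

What do the length and the bond order of N3-C6 come to at that place? 58% into the stretch of the path in which the bonds change, the electronic energy at B3LYP-D3(BJ)/def2-SVP in the gas phase stands at 34.7 kcal/mol above the minimum at the reactant end of the path; N3-C6 is 2.07 Å long (bond order 0.54).

How high is the barrier? The calculation gives a barrier of 34.7 kcal/mol at B3LYP-D3(BJ)/def2-SVP in the gas phase, in electronic energy, above the minimum at the reactant end of the path. Beside it stands a barrier of 37.1 kcal/mol at ωB97M-V/def2-TZVP//B3LYP-D3(BJ)/def2-SVP in the gas phase, in electronic energy, above the minimum at the reactant end of the path.

How far into the stretch is N3-C6 half changed? N3-C6 is half changed at 59% of the stretch of the path in which the bonds change. Along the path the bonds change in one stage.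

The bond to look at on the far side of the barrier is again N3-C6. 98% into the stretch of the path in which the bonds change, the electronic energy at B3LYP-D3(BJ)/def2-SVP in the gas phase stands at 19.8 kcal/mol above the minimum at the reactant end of the path; N3-C6 is 2.35 Å long (bond order 0.14). The point at 98% of that stretch is not the path's end: its energy stands 27.6 kcal/mol above the minimum at the product end of the path. The step as drawn has a reaction energy of -7.8 kcal/mol at B3LYP-D3(BJ)/def2-SVP in the gas phase, in electronic energy, between the minima at the two ends of the path.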